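`CS(=O)(=O)[N:9]=[N+:8]=[N-:1].CC/[CH:6]=[CH:4]/[N+](=O)[O-]`

I start with the ring of reacting atoms at the saddle point: five atoms, N9, N8, N1, C6 and C4, in the step `CS(=O)(=O)[N:9]=[N+:8]=[N-:1].CC/[CH:6]=[CH:4]/[N+](=O)[O-]>>CC[C@H:6]1[N:1]=[N:8][N:9](S(C)(=O)=O)[C@@H:4]1[N+](=O)[O-]`. I read the ends of that ring off the structures. N9 is the azide nitrogen that carries the methylsulfonyl group. N1 is the terminal nitrogen at the other end of the azide. C4 carries the nitro group, and C6 carries the ethyl group. Now the bonds. Two bonds form: N9-C4 and N1-C6. C4-C6 drops to a single bond. N9-N8 drops to a single bond as well. The step drawn here, read from left to right, is a 1,3-dipolar cycloaddition of an azide to an alkene.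

Next, the structures behind the numbers. The saddle point and the minima on both sides were optimised at B3LYP-D3(BJ)/def2-SVP. Every other level here is a single point on those structures. Three questions are open. How high is the saddle point? How far below the reactants does the product lie? How much do those numbers differ from one level to the next? I leave all three open until a number answers them.

I begin with the height of the saddle point. What follows is electronic energy at B3LYP-D3(BJ)/def2-SVP in the gas phase, with each barrier counted from the separated molecules, wherever nothing else is named. The calculation gives an 11.6 kcal/mol barrier at B3LYP-D3(BJ)/def2-SVP in the gas phase, in electronic energy, above the separated molecules. The step as a whole carries a reaction energy of -29.6 kcal/mol at B3LYP-D3(BJ)/def2-SVP in the gas phase, in electronic energy, between the separate, relaxed molecules of the two sides.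

Now I change the basis set and stay with the same structures. That single point yields an 18.8 kcal/mol barrier at B3LYP-D3(BJ)/def2-TZVP//B3LYP-D3(BJ)/def2-SVP in the gas phase, in electronic energy, above the separated molecules. I set it beside the geometry's own level. From B3LYP-D3(BJ)/def2-SVP to B3LYP-D3(BJ)/def2-TZVP//B3LYP-D3(BJ)/def2-SVP the barrier, counted from the separated molecules, rises by 7.2 kcal/mol; both barriers are in electronic energy in the gas phase. For the step as a whole, the same single point assigns a reaction energy of -20.5 kcal/mol at B3LYP-D3(BJ)/def2-TZVP//B3LYP-D3(BJ)/def2-SVP in the gas phase, in electronic energy, between the separate, relaxed molecules of the two sides.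

I turn to the last level, again on the same structures. A single point there yields a 16.1 kcal/mol barrier at M06-2X/6-31G(d)//B3LYP-D3(BJ)/def2-SVP in the gas phase, in electronic energy, above the separated molecules. The step as a whole now carries a reaction energy of -35.2 kcal/mol at M06-2X/6-31G(d)//B3LYP-D3(BJ)/def2-SVP in the gas phase, in electronic energy, between the separate, relaxed molecules of the two sides. Beside the geometry's own level, from B3LYP-D3(BJ)/def2-SVP to M06-2X/6-31G(d)//B3LYP-D3(BJ)/def2-SVP the barrier, counted from the separated molecules, rises by 4.5 kcal/mol; both barriers are in electronic energy in the gas phase. Outside that comparison, for steps of this kind the more reliable ωB97M-V/def2-TZVP puts the reaction energy about 10 kcal/mol lower than B3LYP-D3(BJ)/def2-TZVP does, which would make it about -30 kcal/mol for this step. ωB97M-V/def2-TZVP also gives this step a barrier of 20.6 kcal/mol.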